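`c1ccc([C:7]#[N+:4][S-:6])cc1.c1cc(C[C:5]#[CH:3])co1`

I start with what is drawn. A phenyl ring sits on C7. C7 is triply bonded to N4, and N4 carries S6, with a formal plus on N4 and a formal minus on S6. In the other molecule, C5 and C3 share a triple bond. C5 carries a methylene group leading to a furan ring, and C3 carries only its hydrogen. I write the step down: `c1ccc([C:7]#[N+:4][S-:6])cc1.c1cc(C[C:5]#[CH:3])co1>>c1ccc(-[c:7]2[n:4][s:6][cH:3][c:5]2Cc2ccoc2)cc1`. The step drawn here, read from left to right, is a 1,3-dipolar cycloaddition of a nitrile sulfide to an alkyne. Two bonds form: C7-C5 and S6-C3. The drawn product holds a new five-membered ring.

What should the structures lead one to expect? The forecaster thought the dipole soft and high-lying. It expected an easy addition to the triple bond. It also expected the phenyl group to stabilize the dipole and raise the barrier a little. For the reaction energy, the forecaster reasoned that a weakly bound dipole and an alkyne pi bond would give way to two new sigma bonds inside an aromatic ring. It expected a strongly downhill step with a small extra gain from phenyl conjugation.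

Now I need energies. What follows is electronic energy at ωB97M-V/def2-TZVP on geometries from B3LYP-D3(BJ)/def2-SVP in the gas phase, with each barrier counted from the separated molecules, wherever nothing else is named. For the climb itself, the calculation gives a barrier that comes to 9.9 kcal/mol in electronic energy above the separated molecules at ωB97M-V/def2-TZVP//B3LYP-D3(BJ)/def2-SVP in the gas phase. The blind forecast of 13.0 kcal/mol for the barrier in electronic energy above the separated molecules at ωB97M-V/def2-TZVP//B3LYP-D3(BJ)/def2-SVP in the gas phase proved 3.1 kcal/mol too high.

I go through the kinds of energy one at a time. Zero-point energy comes next, and I write down a barrier that comes to 10.6 kcal/mol in electronic energy with zero-point energy above the separated molecules at ωB97M-V/def2-TZVP//B3LYP-D3(BJ)/def2-SVP in the gas phase. Enthalpy is my next stop, with a barrier that comes to 10.2 kcal/mol in enthalpy above the separated molecules at ωB97M-V/def2-TZVP//B3LYP-D3(BJ)/def2-SVP in the gas phase.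

The free energy of activation is the gap in free energy between the saddle point and the starting molecules, at a stated temperature and standard state. I take it in its plain form and note a barrier that comes to 23.5 kcal/mol in free energy (harmonic, 1 atm) above the separated molecules at ωB97M-V/def2-TZVP//B3LYP-D3(BJ)/def2-SVP in the gas phase. Next I change the treatment of the low modes, which brings a barrier that comes to 24.4 kcal/mol in free energy (low modes after Grimme, 1 atm) above the separated molecules at ωB97M-V/def2-TZVP//B3LYP-D3(BJ)/def2-SVP in the gas phase. Back in the plain form, I change the standard state, and I have a barrier that comes to 21.6 kcal/mol in free energy (harmonic, 1 M) above the separated molecules at ωB97M-V/def2-TZVP//B3LYP-D3(BJ)/def2-SVP in the gas phase.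

Now I freeze the geometries and change the method. Keeping the structures of the saddle point and of the minima on both sides as B3LYP-D3(BJ)/def2-SVP gave them, the barrier in electronic energy above the separated molecules in the gas phase is 5.9 kcal/mol at B3LYP-D3(BJ)/def2-SVP, 12.3 kcal/mol at M06-2X/def2-TZVP, 10.8 kcal/mol at ωB97X-D/6-311+G(d,p), 9.1 kcal/mol at ωB97X-D/def2-SVP and 9.9 kcal/mol at ωB97M-V/def2-TZVP.

Continuum solvent comes last. Going from the gas phase to the SMD (solvation model based on density) continuum model of toluene at B3LYP-D3(BJ)/def2-SVP, in electronic energy, raises the barrier, counted from the separated molecules, by 3.0 kcal/mol. I turn to the other solvent. Going from the gas phase to the SMD (solvation model based on density) continuum model of acetonitrile at B3LYP-D3(BJ)/def2-SVP, in electronic energy, raises the barrier, counted from the separated molecules, by 3.4 kcal/mol.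

Where does the step lead? The path ends with a reaction energy that comes to -75.9 kcal/mol in electronic energy between the minima at the two ends of the path at ωB97M-V/def2-TZVP//B3LYP-D3(BJ)/def2-SVP in the gas phase. The blind forecast of -64.0 kcal/mol for the reaction energy in electronic energy between the separate, relaxed molecules of the two sides at ωB97M-V/def2-TZVP//B3LYP-D3(BJ)/def2-SVP in the gas phase proved 21.2 kcal/mol too high.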